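`C[Si:9](C)(C)[C@@H:8]1[CH:7]=[CH:6][CH:5]=[C:2]1Cl`

Two neighbouring ring carbons carry the substituents here: in the reactant a trimethylsilyl group stands on C8, and a chlorine atom stands on C2. The reaction as drawn is `C[Si:9](C)(C)[C@@H:8]1[CH:7]=[CH:6][CH:5]=[C:2]1Cl>>C[Si:9](C)(C)[C@:2]1(Cl)[CH:8]=[CH:7][CH:6]=[CH:5]1`. The step drawn here, read from left to right, is a [1,5]-sigmatropic shift of a silyl group around a cyclopentadiene ring.

The ring of the reactant has five carbon atoms. C8 is its saturated carbon: besides the silicon atom Si9 it bears one hydrogen, and its ring neighbours are C7 and C2. The other four ring atoms are alkene carbons. One double bond lies between C6 and C7, the other between C2 and C5, and a single bond between C5 and C6 links them. C2 bears the chlorine and no hydrogen, while C5, C6 and C7 each bear one hydrogen. Si9 carries three methyl groups, and these stay on it.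

In this step the Si9-C8 bond breaks and the Si9-C2 bond forms, so the silyl group passes to the neighbouring ring carbon, the one that holds the chlorine. Around the ring the double bonds are redrawn: C8-C7 rises to a double bond and C5-C6 rises to a double bond, while C2-C5 drops to a single bond and C6-C7 drops to a single bond. All five ring atoms stay in the ring.

In the product C2 is the saturated ring carbon and bears both the silyl group and the chlorine, and C8 is an alkene carbon with its hydrogen as its one substituent.

Gas phase, electronic energies, barriers from the reactant at its lowest located minimum; the geometries come from B3LYP-D3(BJ)/def2-SVP. Between M06-2X/def2-TZVP and ωB97M-V/def2-TZVP this step's barrier moves by +0.8 kcal/mol: from 17.0 kcal/mol to 17.8 kcal/mol. Its class, 212 steps computed alike, has a median of +1.0 kcal/mol for that change, with eight of ten from +0.7 kcal/mol to +1.1 kcal/mol: this step lies inside that span. Add the class's median to a barrier at M06-2X/def2-TZVP: in eight of ten or more of these steps the sum lay within 0.3 kcal/mol of the barrier at ωB97M-V/def2-TZVP; on a next step of the class allow for as much. On this step itself 17.0 kcal/mol with the median added gives 18.0 kcal/mol, 0.2 kcal/mol from the 17.8 kcal/mol at ωB97M-V/def2-TZVP: within that allowance.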